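`CCOC(=O)/[CH:5]=[CH:2]/C.FC(F)(F)[C:4](=[O:1])[O:3][OH:8]`

The drawing puts an ester group on C5 and a methyl group on C2, the two ends of a trans double bond, and a trifluoromethyl group on C4, the carbonyl carbon of the peracid: `CCOC(=O)/[CH:5]=[CH:2]/C.FC(F)(F)[C:4](=[O:1])[O:3][OH:8]>>CCOC(=O)[C@@H:5]1[C@@H:2](C)[O:8]1.FC(F)(F)[C:4]([OH:1])=[O:3]`. As drawn, from left to right, this step is an epoxidation of an alkene by a peracid (the Prilezhaev reaction). Two neutral molecules stand on the left, and two neutral molecules stand on the right, with no formal charge on any atom of either side. On the left, one molecule is ethyl crotonate. The other is trifluoroperacetic acid, with O1 doubly bonded to C4 and a chain from C4 through O3 to O8, with H8 at its end. That chain holds O8-O3, the one oxygen-oxygen bond anywhere in the drawing. On the right, one molecule is the epoxide of the ester, a three-membered ring of C2, C5 and O8, and both ring carbons are drawn as stereocentres. The other is trifluoroacetic acid, in which O1 carries the former H8 and O3 is the carbonyl oxygen. O8 belongs to the peracid on the left and to the ring on the right. The new bonds are C2-O8, C5-O8 and H8-O1. The bonds that are gone are O8-O3 and O8-H8. C2-C5 drops to a single bond. O3-C4 rises to a double bond, and C4-O1 drops to a single bond. Geometries, harmonic frequencies and energies are all computed at B3LYP-D3(BJ)/def2-SVP in the gas phase; in this class two molecules become two others; both reaction energies are differences between the separate, relaxed molecules of the two sides, product side less reactant side; free energies are for ideal gases at 298.15 K, each species at 1 atm. The electronic reaction energy of this step, -48.2 kcal/mol, becomes -46.3 kcal/mol in free energy: the correction amounts to +1.9 kcal/mol. By itself the entropy term is +0.9 kcal/mol: no molecule is gained or lost, so little free motion is traded for vibration or back; beside the entropy term stands +1.0 kcal/mol of zero-point energy and thermal enthalpy. Whatever the class, over 2,071 computed steps in which two molecules become two others, the largest with 23 non-hydrogen atoms, the middle one of the corrections is +1.9 kcal/mol; four in five stay between +0.1 kcal/mol and +3.7 kcal/mol; so a step of no known class is estimated by its electronic reaction energy plus 1.9 kcal/mol, with 1.8 kcal/mol as the margin. A step run backwards has the opposite correction, though, so that estimate holds only for steps like those counted. In this class by itself 503 steps are counted: a median correction of +1.9 kcal/mol, with four in five from +1.4 kcal/mol to +2.4 kcal/mol; the step told here stands inside that range. The class's rule gives a further step's reaction energy in free energy as its electronic reaction energy plus 1.9 kcal/mol, give or take 0.5 kcal/mol, that range's farthest reach from its median; such a margin covers the correction alone and says nothing of how accurate either reaction energy is. On this step the rule by the count of molecules gives -46.3 kcal/mol, which is the computed value to the tenth. With the class's median, -48.2 kcal/mol plus 1.9 kcal/mol, the estimate for this step, -46.3 kcal/mol, meets the computed value to the tenth; on this step neither rule is the closer.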